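`CC(C)(C)[N:5]=[N+:4]=[N-:1].C[C:3]#[C:9]Br>>CC(C)(C)[n:5]1[n:4][n:1][c:9](Br)[c:3]1C`

`FC(F)(F)c1ccc([N:5]=[N+:4]=[N-:1])cc1.C[C:3]#[C:9]Br>>C[c:3]1[n:5](-c2ccc(C(F)(F)F)cc2)[n:4][n:1][c:9]1Br`

Taken from left to right as drawn, the one reaction is a 1,3-dipolar cycloaddition of an azide to an alkyne and so is the other.

Same in both: the alkyne, with its C3-C9 triple bond, a methyl group on C3 and a bromine on C9, and the azide chain N5, N4, N1, with a formal plus charge on N4 and a formal minus charge on N1. Left-hand side of each reaction: that alkyne and one azide, two separate molecules. Right-hand side: one molecule built on a five-membered ring, running N5, N4, N1, C9, C3 and back to N5, so three nitrogens in a row and two carbons.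

New on the right: N5-C3 and N1-C9, the two bonds that close the ring. Nothing drawn breaks, since every pair of atoms bonded on the left is still bonded on the right. What's gone is the triple bond between C3 and C9, now an ordinary ring bond, and the formal charges on N4 and N1.

The one change between members is the group on N5. The tert-butyl member has a tert-butyl group there. The 4-(trifluoromethyl)phenyl member has a benzene ring attached through one ring carbon, with the trifluoromethyl group on the ring carbon directly opposite. On the left this group sits on the end nitrogen of the azide chain, on the right on a ring nitrogen. Either way it's attached directly to N5, an atom that gains a new bond; the trifluoromethyl group of the second member sits on the far side of the benzene ring from N5.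

The same structures, those optimised at B3LYP-D3(BJ)/def2-SVP, are used at both levels; only the level changes; the reaction energies stay electronic and in the gas phase; a difference of 1.0 kcal/mol or less is too close to call; above that, the lower reaction energy is the more negative or less positive one; one definition serves both members: right-hand side less left-hand side, taken between the separate, relaxed molecules of the two sides.

The tert-butyl member has a reaction energy of -65.3 kcal/mol at B3LYP/def2-SVP, the 4-(trifluoromethyl)phenyl member one of -63.8 kcal/mol: a difference of 1.5 kcal/mol, and the tert-butyl member lies lower.

Taken at B3LYP-D3(BJ)/def2-SVP, the reaction energy is -73.6 kcal/mol in the tert-butyl member's case and -71.5 kcal/mol in the 4-(trifluoromethyl)phenyl member's; the two differ by 2.1 kcal/mol, with the tert-butyl member the lower.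

Run the 4-(trifluoromethyl)phenyl member's reaction forwards and the tert-butyl member's backwards, on paper: the energy of that exchange is the 4-(trifluoromethyl)phenyl member's reaction energy less the tert-butyl member's.

Putting B3LYP-D3(BJ)/def2-SVP in place of B3LYP/def2-SVP shifts the tert-butyl member's reaction energy by -8.3 kcal/mol and the 4-(trifluoromethyl)phenyl member's by -7.7 kcal/mol; the difference between the two changes by 0.6 kcal/mol, from +1.5 kcal/mol to +2.1 kcal/mol.

The count for this class covers 420 pairs built from 327 reactions: by size, reaction energies shift by 6.4 kcal/mol in the median and differences change by 0.5 kcal/mol; eight in ten differences change by no more than 1.0 kcal/mol; a lower member is named at B3LYP/def2-SVP in 267 pairs; at B3LYP-D3(BJ)/def2-SVP that member stays lower in 229, gives way in 3, and the call is too close in 35; this pair is part of that count.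

Given a further pair from this class, take the difference at B3LYP-D3(BJ)/def2-SVP to be its value at B3LYP/def2-SVP: within 1.0 kcal/mol of that value eight times out of ten; of the 267 ranked pairs the ranking survives in 229; the 0.5 kcal/mol of a difference compares with 6.4 kcal/mol for a reaction energy on its own: at least double; the counts compare one setting with the other and give no verdict on either level.

The rule, applied to this pair, misses by 0.6 kcal/mol, within the 1.0 kcal/mol allowed; the ranking is the same both times: the tert-butyl member lies lower at B3LYP/def2-SVP and at B3LYP-D3(BJ)/def2-SVP.

How often such an estimate holds was counted on some computed cases of the class; for further cases it may hold less often.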